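`C[Si](C)(C)C[C:7](=[CH2:4])[CH2:3][O:1][S@:9](C)=O`

We begin with the ring of five reacting atoms at the saddle point of this step, S9, O1, C3, C7 and C4, and with the step as drawn: `C[Si](C)(C)C[C:7](=[CH2:4])[CH2:3][O:1][S@:9](C)=O>>C[Si](C)(C)C[C:7]([CH2:4][S@@:9](C)(=O)=[O:1])=[CH2:3]`. On the left, O1 joins S9 to C3, C3 is bonded to C7, and C7 carries the double bond to C4. On the right, S9 is bonded to C4, and C7 carries its double bond to C3. So C4-S9 forms and C3-O1 breaks. C7-C3 rises to a double bond, C4-C7 drops to a single bond, and O1-S9 rises to a double bond. The step drawn here, read from left to right, is a [2,3] rearrangement of an allyl sulfinate to an allyl sulfone.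

The saddle point and the minima on both sides are optimised at B3LYP-D3(BJ)/def2-SVP in the gas phase, and every other level here is a single point on those geometries. How high is the barrier for this step, and how far does the number differ from level to level? Does the reaction energy keep its sign?

We settle the convention on the board: barriers are counted from the reactant at its lowest located minimum; unless something else is named they are given in electronic energy, in the gas phase, at B3LYP-D3(BJ)/def2-SVP. We start the column with a barrier in electronic energy above the reactant at its lowest located minimum at B3LYP-D3(BJ)/def2-SVP in the gas phase that comes to 35.7 kcal/mol. Beside it we write a reaction energy in electronic energy between the separate, relaxed molecules of the two sides at B3LYP-D3(BJ)/def2-SVP in the gas phase that comes to 2.6 kcal/mol.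

The next row is B3LYP-D3(BJ)/6-31G(d), where only the basis set is new. This single point yields a barrier in electronic energy above the reactant at its lowest located minimum at B3LYP-D3(BJ)/6-31G(d)//B3LYP-D3(BJ)/def2-SVP in the gas phase that comes to 33.4 kcal/mol. Its companion entry is a reaction energy in electronic energy between the separate, relaxed molecules of the two sides at B3LYP-D3(BJ)/6-31G(d)//B3LYP-D3(BJ)/def2-SVP in the gas phase that comes to -1.9 kcal/mol. In electronic energy in the gas phase, the change from B3LYP-D3(BJ)/def2-SVP to B3LYP-D3(BJ)/6-31G(d)//B3LYP-D3(BJ)/def2-SVP lowers the barrier, counted from the reactant at its lowest located minimum, by 2.3 kcal/mol.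

What do we write for B3LYP-D3(BJ)/def2-TZVP? The calculation gives a barrier in electronic energy above the reactant at its lowest located minimum at B3LYP-D3(BJ)/def2-TZVP//B3LYP-D3(BJ)/def2-SVP in the gas phase that comes to 28.3 kcal/mol. For the two sides of the step we note a reaction energy in electronic energy between the separate, relaxed molecules of the two sides at B3LYP-D3(BJ)/def2-TZVP//B3LYP-D3(BJ)/def2-SVP in the gas phase that comes to -12.8 kcal/mol. In electronic energy in the gas phase, the change from B3LYP-D3(BJ)/def2-SVP to B3LYP-D3(BJ)/def2-TZVP//B3LYP-D3(BJ)/def2-SVP lowers the barrier, counted from the reactant at its lowest located minimum, by 7.4 kcal/mol.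

Now a second functional enters, with M06-2X/6-311+G(d,p). On the same saddle point we find a barrier in electronic energy above the reactant at its lowest located minimum at M06-2X/6-311+G(d,p)//B3LYP-D3(BJ)/def2-SVP in the gas phase that comes to 41.7 kcal/mol. The entry beside it is a reaction energy in electronic energy between the separate, relaxed molecules of the two sides at M06-2X/6-311+G(d,p)//B3LYP-D3(BJ)/def2-SVP in the gas phase that comes to -0.6 kcal/mol. In electronic energy in the gas phase, the change from B3LYP-D3(BJ)/def2-SVP to M06-2X/6-311+G(d,p)//B3LYP-D3(BJ)/def2-SVP raises the barrier, counted from the reactant at its lowest located minimum, by 6.0 kcal/mol.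

The last row on the board holds a barrier in electronic energy above the reactant at its lowest located minimum at M06-2X/def2-TZVP//B3LYP-D3(BJ)/def2-SVP in the gas phase that comes to 37.7 kcal/mol. With it we record a reaction energy in electronic energy between the separate, relaxed molecules of the two sides at M06-2X/def2-TZVP//B3LYP-D3(BJ)/def2-SVP in the gas phase that comes to -11.2 kcal/mol. In electronic energy in the gas phase, the change from B3LYP-D3(BJ)/def2-SVP to M06-2X/def2-TZVP//B3LYP-D3(BJ)/def2-SVP raises the barrier, counted from the reactant at its lowest located minimum, by 2.0 kcal/mol.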